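Let us put the step on the board: `[BH3-:5][NH3+:2].FC(F)[C:8](C1CCCC1)=[O:6]>>[BH2:5][NH2:2].FC(F)[C@H:8](C1CCCC1)[OH:6]`. On the left we have `[BH3-:5][NH3+:2]`, with H5 on boron B5 and H2 on nitrogen N2, and `[O:6]=[C:8](C(F)F)C1CCCC1`, whose carbonyl carbon C8 carries a difluoromethyl group and a cyclopentyl ring. Reading across, H5-C8 and H2-O6 form, B5-H5 and H2-N2 break, and C8-O6 drops to a single bond in the same step. Our second ketone, `COc1cccc([C:8](=[O:6])C(F)F)c1`, keeps the difluoromethyl group and has a 3-methoxyphenyl ring on C8 in place of the cyclopentyl ring. The methoxy group stands meta to C8 on that ring. So the one change we make sits directly on an atom that gains a bond.

What should that swap do? Before any calculation, the forecaster reasoned that the aryl ketone would be conjugated in its ground state. The forecaster expected that overlap to be largely lost as C8 pyramidalizes, and expected the lost stabilization to appear as extra barrier. The meta methoxy group was thought to do little to help the ring at the transition state. The forecaster argued that the cyclopentyl ketone would have no such conjugation to lose. Its alkyl ring should donate inductively and dampen the carbonyl only slightly. The forecaster concluded that the cyclopentyl member should have the lower barrier, with a real gap between the two members.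

Energies are given in electronic energy at ωB97M-V/def2-TZVP//B3LYP-D3(BJ)/def2-SVP in the gas phase, unless something else is named, and a barrier is counted from the separated molecules. On the ordering of the two barriers, the blind forecast that the cyclopentyl member would have the lower barrier holds: the barrier in electronic energy above the separated molecules at ωB97M-V/def2-TZVP//B3LYP-D3(BJ)/def2-SVP in the gas phase for the cyclopentyl member, 1.2 kcal/mol, is lower than that for the 3-methoxyphenyl member, 3.8 kcal/mol. The blind forecast of 1.5 kcal/mol for the gap by which the cyclopentyl member would lie below the other, both barriers taken in electronic energy above the separated molecules at ωB97M-V/def2-TZVP//B3LYP-D3(BJ)/def2-SVP in the gas phase, came out 1.1 kcal/mol too small, which counts as a hit. The barrier in electronic energy above the separated molecules at ωB97M-V/def2-TZVP//B3LYP-D3(BJ)/def2-SVP in the gas phase of the 3-methoxyphenyl member lies 2.6 kcal/mol above that of the cyclopentyl member.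

Now we look at each transition state in turn. Bond orders are Wiberg bond orders in the IAO basis, at B3LYP-D3(BJ)/def2-SVP. The transition state is early in both members.

The group stands on C8. Our next question is the new bond at that carbon, H5-C8. H5-C8 is further along than H2-N2 at the transition state of the cyclopentyl member, and at the transition state of the 3-methoxyphenyl member, H2-N2 is less advanced than H5-C8. Then we follow H5 back to the bond it leaves, B5-H5. B5-H5 and H5-C8 are about equally far along at the transition state of the cyclopentyl member. At the transition state of the cyclopentyl member, B5-H5 is further along than H2-N2, and B5-H5 is further along than H2-N2 at the transition state of the 3-methoxyphenyl member.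

Next comes the other hydrogen, H2, passing between N2 and O6. At the transition state of the cyclopentyl member, H2-O6 and H2-N2 are about equally far along, and H2-O6 and H2-N2 are about equally far along at the transition state of the 3-methoxyphenyl member. Setting B5-H5 beside H2-O6 in each member, B5-H5 is further along than H2-O6 at the transition state of the cyclopentyl member, and at the transition state of the 3-methoxyphenyl member, H2-O6 is less advanced than B5-H5. Holding the two transition states next to each other, the two members are about the same in the H2-O6 distance, the H5-C8 distance, the H2-N2 distance, the B5-H5 distance, the share of its change in bond order that H2-O6 has made, the share of its change in bond order that H5-C8 has made, the share of its change in bond order that H2-N2 has made and the share of its change in bond order that B5-H5 has made, all at the transition state.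

The step ends with the former H5 on C8 and the former H2 on O6, which gives `O[C@H](C(F)F)C1CCCC1` and `BN` in the cyclopentyl member and `COc1cccc([C@@H](O)C(F)F)c1` in the other. For the two ends of the step, the reaction energy in electronic energy between the separate, relaxed molecules of the two sides at ωB97M-V/def2-TZVP//B3LYP-D3(BJ)/def2-SVP in the gas phase for the 3-methoxyphenyl member, -25.1 kcal/mol, is higher than that for the cyclopentyl member, -26.9 kcal/mol. We close with the barriers again, where the barrier in electronic energy above the separated molecules at B3LYP-D3(BJ)/def2-SVP in the gas phase for the 3-methoxyphenyl member, -2.2 kcal/mol, is higher than that for the cyclopentyl member, -5.0 kcal/mol.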